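In `CCC[CH2:7][C:2](=O)[N:1]=[N+:4]=[N-:3]>>CCC[CH2:7][N:1]=[C:2]=O.[N:4]#[N:3]` the bonds to be made and broken are these: C7-N1 forms, C7-C2 breaks, N1-N4 breaks. As drawn, from left to right, this step is a Curtius rearrangement. The one molecule on the left, `CCC[CH2:7][C:2](=O)[N:1]=[N+:4]=[N-:3]`, is an acyl azide, pentanoyl azide. C2 is its carbonyl carbon, bonded to the oxygen, to C7 and to N1. C7 is the methylene end of a butyl chain and carries two hydrogens. The azide chain runs N1, N4, N3, with a formal positive charge on N4 and a formal negative charge on N3. The right side holds two molecules. One is butyl isocyanate, `CCC[CH2:7][N:1]=[C:2]=O`, in which the butyl chain is bonded through C7 to N1, and C2 is bonded to N1 and to the oxygen. C2-N1 rises to a double bond. The other is dinitrogen, `[N:4]#[N:3]`, made of N4 and N3 alone, joined by a triple bond and carrying no formal charges. Reaction energies are differences between the separate, relaxed molecules of the two sides; the geometries come from B3LYP-D3(BJ)/def2-SVP and stay the same at both levels; the energies are electronic, in the gas phase. For this step the calculation gives a reaction energy of -45.1 kcal/mol at B3LYP/def2-SVP and of -43.2 kcal/mol at B3LYP-D3(BJ)/def2-SVP: a shift of +1.9 kcal/mol. In this class, with 224 steps counted, shifts run from +2.4 kcal/mol to +3.8 kcal/mol in eight cases of ten, with a median of +3.2 kcal/mol; this step, one of those counted, lies under that span. Given a further step of the class, the reaction energy at B3LYP-D3(BJ)/def2-SVP is estimated as the one at B3LYP/def2-SVP plus 3.2 kcal/mol, with a margin of 0.8 kcal/mol, as far as that span reaches from the median; it is the shift's spread that the margin measures: how near either level comes to the true value is another matter. On this step: -45.1 kcal/mol plus 3.2 kcal/mol gives -41.9 kcal/mol, against -43.2 kcal/mol at B3LYP-D3(BJ)/def2-SVP; the difference, 1.3 kcal/mol, is outside the margin. With the geometries unchanged, a better level, ωB97M-V/def2-TZVP, gives this step a reaction energy of -51.8 kcal/mol.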